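Two bonds have to break in `Fc1cc(F)cc(-c2cc3[c:7]([C:6](=[O:5])[O-:10])[n:3][o:4][c:2]3cc2F)c1>>[O:5]=[C:6]=[O:10].Fc1cc(F)cc(-c2cc([C:7]#[N:3])[c:2]([O-:4])cc2F)c1`: C6-C7 and N3-O4. The right side shows no bond between atoms that were apart on the left. I take the left side apart. The reactant has a five-membered ring fused to a benzene ring. That benzene ring carries one fluorine and a second benzene ring with two fluorines of its own. C7 lies in the five-membered ring, bonded to N3, and it carries the carboxylate carbon C6 with O5 and O10. N3 is bonded to O4, and O4 is bonded to C2. The negative charge is drawn on O10.

Now the right side. C6 leaves with both of its oxygens, so O10-C6 rises to a double bond. C7-N3 ends as the triple bond of a cyano group. O4 stays on C2 and now holds the negative charge. The step drawn here, read from left to right, is a Kemp decarboxylation, in which a 1,2-benzisoxazole-3-carboxylate loses carbon dioxide as the N-O bond breaks, drawn as one step.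

I have a single saddle point to deal with, and I want to pin down what its barrier means. How high is it? From where do I count it? How does the number respond to the level of theory? Where does the step end?

Here the level is ωB97M-V/def2-TZVP//B3LYP-D3(BJ)/ma-def2-SVP (with p functions on hydrogen) in a conductor-like polarizable continuum model of acetonitrile, energies are told in electronic energy and a barrier is measured from the reactant at its lowest located minimum, save where something else is named; the geometries were optimised in that medium too. I start with the height of the saddle point, and the calculation puts it at a barrier that comes to 26.2 kcal/mol above the reactant at its lowest located minimum, in electronic energy at ωB97M-V/def2-TZVP//B3LYP-D3(BJ)/ma-def2-SVP (with p functions on hydrogen) in a conductor-like polarizable continuum model of acetonitrile.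

Next comes the starting point. The minimum at the reactant end of the path is a zero of its own. Counted from there, I get a barrier that comes to 26.2 kcal/mol above the minimum at the reactant end of the path, in electronic energy at ωB97M-V/def2-TZVP//B3LYP-D3(BJ)/ma-def2-SVP (with p functions on hydrogen) in a conductor-like polarizable continuum model of acetonitrile.

Now I keep the geometries and change the level. With the saddle point and the minima on both sides kept as optimised at B3LYP-D3(BJ)/ma-def2-SVP (with p functions on hydrogen), the barrier in electronic energy above the reactant at its lowest located minimum in a conductor-like polarizable continuum model of acetonitrile comes to 18.5 kcal/mol at B3LYP-D3(BJ)/ma-def2-SVP (with p functions on hydrogen), 15.6 kcal/mol at B3LYP-D3(BJ)/def2-TZVP, 24.9 kcal/mol at ωB97X-D/def2-TZVP and 26.2 kcal/mol at ωB97M-V/def2-TZVP.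

Last, I look at where the step leads. The step has a reaction energy that comes to -29.9 kcal/mol between the minima at the two ends of the path, in electronic energy at ωB97M-V/def2-TZVP//B3LYP-D3(BJ)/ma-def2-SVP (with p functions on hydrogen) in a conductor-like polarizable continuum model of acetonitrile. The same path also has a reaction energy that comes to -29.2 kcal/mol between the minima at the two ends of the path, in electronic energy at B3LYP-D3(BJ)/ma-def2-SVP (with p functions on hydrogen) in a conductor-like polarizable continuum model of acetonitrile.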